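Bonds to make and break in `O=C[C:5]([CH:3]=[CH2:2])=[CH2:4].C/[N:8]=[CH:7]/C1OCCO1>>C[N:8]1[CH2:4][C:5](C=O)=[CH:3][CH2:2][C@@H:7]1C1OCCO1`: C2-C7 forms and C4-N8 forms, two new single bonds. No pair of bonded atoms comes apart. The carbon-nitrogen double bond gives way: C7-N8 drops to a single bond. In the diene, C2-C3 drops to a single bond, C5-C4 drops to a single bond, and C3-C5 rises to a double bond.

Bookkeeping for the groups: the formyl group stays on C5, the methyl group stays on N8, and the ring with two oxygens stays on C7. The new ring in the product has six members: N8, C4, C5, C3, C2 and C7. As drawn, from left to right, this step is a hetero-Diels-Alder reaction of a diene with a heterodienophile. The transition state is endo, and its reacting atoms form a ring of six atoms.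

Open questions for this saddle point: how high is it, counted from what zero, and what happens to the number when the geometries stay and the level changes? One saddle point can carry several correct numbers called the barrier, each one needing its label attached.

Convention for these notes: here the level is ωB97M-V/def2-TZVP//B3LYP-D3(BJ)/def2-SVP in the gas phase, energies are told in electronic energy and a barrier is measured from the separated molecules, save where something else is named. The calculation gives this step a barrier of 18.5 kcal/mol in electronic energy above the separated molecules at ωB97M-V/def2-TZVP//B3LYP-D3(BJ)/def2-SVP in the gas phase.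

Now the structures stay put and only the level moves. With the saddle point and the minima on both sides kept as optimised at B3LYP-D3(BJ)/def2-SVP, the barrier in electronic energy above the separated molecules in the gas phase comes to 10.5 kcal/mol at B3LYP-D3(BJ)/def2-SVP, 23.9 kcal/mol at B3LYP/6-31G(d), 16.2 kcal/mol at B3LYP-D3(BJ)/def2-TZVP, 13.2 kcal/mol at M06-2X/6-31G(d) and 18.5 kcal/mol at ωB97M-V/def2-TZVP.

Next, each shift against the level that produced the geometries, one at a time. For the smaller basis without the dispersion term in its name, from B3LYP-D3(BJ)/def2-SVP to B3LYP/6-31G(d)//B3LYP-D3(BJ)/def2-SVP the barrier, counted from the separated molecules, rises by 13.4 kcal/mol; both barriers are in electronic energy in the gas phase. Staying with the same functional family, from B3LYP-D3(BJ)/def2-SVP to B3LYP-D3(BJ)/def2-TZVP//B3LYP-D3(BJ)/def2-SVP the barrier, counted from the separated molecules, rises by 5.7 kcal/mol; both barriers are in electronic energy in the gas phase. For the remaining comparison, from B3LYP-D3(BJ)/def2-SVP to M06-2X/6-31G(d)//B3LYP-D3(BJ)/def2-SVP the barrier, counted from the separated molecules, rises by 2.7 kcal/mol; both barriers are in electronic energy in the gas phase.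

Where does the step lead? It leads to the closed ring of `CN1CC(C=O)=CC[C@@H]1C1OCCO1`. The step has a reaction energy of -35.7 kcal/mol in electronic energy between the minima at the two ends of the path at B3LYP-D3(BJ)/def2-SVP in the gas phase. It also has a reaction energy of -35.3 kcal/mol in electronic energy between the minima at the two ends of the path at ωB97M-V/def2-TZVP//B3LYP-D3(BJ)/def2-SVP in the gas phase.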